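Let us begin with what the forecaster could see, and what not. On the board stood the two drawn structures, the list of bonds that change, and the name of the method and the medium. No energy, no length and no bond order of the calculation was on view. So we put up the same drawing: `C/[C:7](=[N:5]\O)[C@@H:6]1[O:3][CH2:1]1>>C[C:7]([N+:5](O)=[CH2:1])=[CH:6][O-:3]`.

We read it as drawn. The reactant `C/[C:7](=[N:5]\O)[C@H:6]1[CH2:1][O:3]1` has a three-membered ring made of C1, O3 and C6. C6 carries C7, and C7 is double-bonded to N5, which bears a hydroxyl group. In the product `[CH2:1]=[N+:5](O)[C:7](C)=[CH:6][O-:3]` the methylene carbon C1 has left the ring. The N5-C1 bond forms. The C1-O3 bond breaks, and the C6-C1 bond breaks as well. N5 ends with a formal positive charge and O3 with a formal negative one.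

Now the forecaster's line of thought. The forecaster reasoned that two bonds are given up for one new bond. It reasoned that charges are separated with no solvent to help, so the barrier should be large. The forecaster pictured the ring as keeping N5 away from C1 in the reactant. It thought that C1 would have to come almost free of both C6 and O3 before nitrogen could bind it well. From this the forecaster expected a late transition state. It expected the carbon-oxygen bond and the carbon-carbon bond of the ring to be stretched by a like amount there. The methyl and hydroxyl groups were thought to be spectators.

We turn to the saddle point itself and ask where the methylene carbon sits. One convention belongs on the board for what comes next: by bond order is meant the Wiberg bond order in the IAO basis, by charge the IAO charge. We take the ring's carbon-oxygen bond to begin with. The optimised structures show a C1-O3 distance of 1.42 Å at the reactant end of the path and a C1-O3 distance of 2.23 Å at the transition state. On that length, the forecast of 2.05 Å for C1-O3 came out 0.18 Å too short.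

The next bond to ask about is the ring's carbon-carbon bond. Here the calculation finds a C6-C1 distance of 1.46 Å at the reactant end of the path and a C6-C1 distance of 1.50 Å at the transition state. The forecast of 2.00 Å for C6-C1 came out 0.50 Å too long. Setting the two ring bonds side by side, the bond order of C1-O3 at the transition state, 0.34, is smaller than that of C6-C1, 0.95.

What of the new bond to nitrogen? At the saddle point we find an N5-C1 distance of 1.96 Å at the transition state, against an N5-C1 distance of 1.33 Å at the product end of the path. Its partner in the oxime shows up as C7-N5 with a bond order of 1.75 at the transition state, and the remaining ring bond to oxygen as C6-O3 with a bond order of 1.20.

Which motion carries the molecule over the top? The saddle point has a single imaginary frequency of 497i cm-1. In that mode, of the stretching of the three forming and breaking bonds in the imaginary mode, N5-C1 makes up 65%, and of the stretching of the three forming and breaking bonds in the imaginary mode, C6-C1 makes up 2%.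

A word on the oxygen, which ends as the anionic site in the drawing. The computed populations put a charge of -0.40 e on O3 at the reactant end of the path and a charge of -0.63 e on O3 at the transition state. For nitrogen we have a charge of -0.12 e on N5 at the reactant end of the path and a charge of -0.03 e on N5 at the transition state.

How far have the three bonds come, each on its own scale? In the calculation, C1-O3 has made 71% of its change in bond order, N5-C1 has made 33% of its change in bond order, and C6-C1 has made 5% of its change in bond order. As for the sequence, along the path N5-C1 lags behind C1-O3, and along the path C6-C1 lags behind N5-C1. So the forecaster's guess that C1 would have to come almost free of C6 before nitrogen could bind it well does not hold. For the path as a whole, the path runs in two stages through a single transition state, with no minimum between them. Averaged over the set, the three forming and breaking bonds have made 37% of their change in bond order on average at the transition state. On where the saddle point lies along the way: the blind forecast that the transition state would be late does not hold: this is an early transition state.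

That leaves the energies, and they need their convention: unless something else is named, an energy here is an electronic energy at B3LYP-D3(BJ)/def2-SVP in the gas phase, and a barrier is counted from the minimum at the reactant end of the path. Between the two ends we get a 5.4 kcal/mol reaction energy in electronic energy between the minima at the two ends of the path at B3LYP-D3(BJ)/def2-SVP in the gas phase. For the climb we write the other two methods on the board, on the same geometries. One yields a 69.7 kcal/mol barrier in electronic energy above the minimum at the reactant end of the path at M06-2X/def2-TZVP//B3LYP-D3(BJ)/def2-SVP in the gas phase. The other yields a 65.0 kcal/mol barrier in electronic energy above the minimum at the reactant end of the path at ωB97M-V/def2-TZVP//B3LYP-D3(BJ)/def2-SVP in the gas phase. At the method of the geometries the molecule faces a 61.6 kcal/mol barrier in electronic energy above the minimum at the reactant end of the path at B3LYP-D3(BJ)/def2-SVP in the gas phase. The blind forecast of 50.0 kcal/mol for the barrier in electronic energy above the minimum at the reactant end of the path at B3LYP-D3(BJ)/def2-SVP in the gas phase came out 11.6 kcal/mol too low. This step's reaction energy is better taken from ωB97M-V/def2-TZVP, which on the same geometries gives +16.5 kcal/mol.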